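Read from the drawn structures, the case is a nitrone-type dipole meeting an acrylate: partner A is `C=CC[N+:2](=[CH2:9])[O-:3]`, which bears N2, O3 and C9, and partner B is `[CH2:4]=[CH:6]C(=O)OC`, which bears C4 and C6. In partner A the nitrogen N2 carries a formal positive charge, an allyl group, the oxide oxygen O3 and a double bond to the unsubstituted methylene C9. In partner B the alkene runs from the terminal methylene C4 to C6, and C6 bears the methyl ester group. The product `C=CC[N:2]1[CH2:9][C@@H:6](C(=O)OC)[CH2:4][O:3]1` is a saturated ring of five atoms. To reach it, C9-C6 forms and O3-C4 forms. In the drawing C9-N2 drops to a single bond, and C6-C4 drops to a single bond. The ester group ends up on the ring carbon next to C9.

What would one expect from these structures alone? The forecaster reasoned that the oxygen end of the dipole would act as the nucleophilic terminus and that the terminal carbon of the acrylate would be the electrophilic site. It reasoned that this pairing should be the best frontier-orbital match, so that the carbon-oxygen contact should run further along than the carbon-carbon one. The forecaster argued that conjugation with the ester should keep the carbon-carbon contact away from completion. For the barrier, the forecaster thought that the orbital overlap would be decent but mistook this orientation of the ester for the electronically weaker one, though joining O3 to C4 is in fact the polarity-matched pairing.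

The optimised saddle point, a ring of five reacting atoms in the exo arrangement with the ester carbonyl group s-trans to the C6-C4 double bond, has 2.25 Å for C9-C6 and 1.99 Å for O3-C4 at the transition state. For the carbon-carbon distance, the forecast of 2.30 Å for C9-C6 is 0.05 Å longer than the calculated value and counts as a hit. The forecast of 2.05 Å for O3-C4 is 0.06 Å longer than the calculated value and counts as a hit. The product end of the path then shows C9-C6 at 1.56 Å at the product end of the path and O3-C4 at 1.44 Å.

How far has each bond come? A convention is needed here: by bond order is meant the Wiberg bond order in the IAO basis, by charge the IAO charge, at B3LYP-D3(BJ)/def2-SVP. In these terms C9-C6 has made 36% of its change in bond order at the transition state, and O3-C4 has made 44% of its change in bond order. The blind forecast that O3-C4 would be further along than C9-C6 at the transition state has the numbers leaning in its favour: they put O3-C4 ahead, though not by enough on every measure for a firm call. As to the place of the saddle point between the two ends, the saddle point is early, and the path has a single stage. Which partner gives electrons? The charges say that partner A has given up 0.08 e of charge at the transition state.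

Only the height remains, and again a convention comes in: barriers are counted from the separated molecules; unless something else is named they are given in electronic energy with zero-point energy, in the gas phase, at ωB97M-V/def2-TZVP//B3LYP-D3(BJ)/def2-SVP. The climb comes out as a 9.5 kcal/mol barrier in electronic energy with zero-point energy above the separated molecules at ωB97M-V/def2-TZVP//B3LYP-D3(BJ)/def2-SVP in the gas phase. With respect to that height, the blind forecast of 11.0 kcal/mol for the barrier in electronic energy with zero-point energy above the separated molecules at ωB97M-V/def2-TZVP//B3LYP-D3(BJ)/def2-SVP in the gas phase lies 1.5 kcal/mol over the calculated value and counts as a hit. The step ends with a reaction energy in electronic energy with zero-point energy between the separate, relaxed molecules of the two sides at ωB97M-V/def2-TZVP//B3LYP-D3(BJ)/def2-SVP in the gas phase that comes to -29.6 kcal/mol.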